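`C[C:1]#[N+:4][C-:7](c1ccccc1Cl)[CH:5]=[CH2:2]`

The bonds to be made and broken among C1, N4, C7, C5 and C2 are read from the drawn reaction `C[C:1]#[N+:4][C-:7](c1ccccc1Cl)[CH:5]=[CH2:2]>>C[C:1]1=[N:4][C:7](c2ccccc2Cl)=[CH:5][CH2:2]1`. As drawn, from left to right, this step is a 1,5-electrocyclisation of a C-vinyl nitrile ylide. On the left stands an open chain of five atoms, C1, N4, C7, C5 and C2, with a formal positive charge on N4 and a formal negative charge on C7. C1 is joined to N4 by a triple bond and carries a methyl group. C7 carries an ortho-chlorophenyl group and is singly bonded to C5, which bears one hydrogen and is double-bonded to C2, a terminal methylene carbon. On the right stands a neutral five-membered ring with one nitrogen atom. The new bond is C1-C2, which joins the two ends of the chain. No pair of bonded atoms comes apart. C1-N4 drops from a triple to a double bond, C5-C2 drops to a single bond, and C7-C5 rises to a double bond. The formal charges on N4 and C7 are gone in the product. Both levels are run on one set of geometries, from B3LYP-D3(BJ)/def2-SVP; a reaction energy is the difference between the reactant and the product, each at its lowest located minimum; electronic energies in the gas phase are used throughout. At B3LYP-D3(BJ)/def2-SVP this step's reaction energy is -43.1 kcal/mol; at B3LYP-D3(BJ)/def2-TZVP it is -41.9 kcal/mol; the shift is +1.2 kcal/mol. For this class (99 counted steps), the shift has a median of +1.2 kcal/mol, eight of ten from +0.6 kcal/mol to +1.9 kcal/mol; this step, one of those counted, lies inside that span. With a further step of this class in hand, its reaction energy at B3LYP-D3(BJ)/def2-SVP plus 1.2 kcal/mol stands for the one at B3LYP-D3(BJ)/def2-TZVP, with a margin of 0.7 kcal/mol, that span's farthest reach from its median; that margin is on the change of level alone. Worked on this step, -43.1 kcal/mol plus 1.2 kcal/mol makes -41.9 kcal/mol: the value at B3LYP-D3(BJ)/def2-TZVP, to the tenth. B3LYP-D3(BJ)/def2-TZVP puts this step's reaction energy too high: on the same geometries ωB97M-V/def2-TZVP gives -51.8 kcal/mol.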